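Notes to self on two drawn reactions. Cyclopropyl member: `[CH:2]#[N+:1][CH2-:5].O=[N+]([O-])/[CH:4]=[CH:8]/C1CC1>>O=[N+]([O-])[C@@H:4]1[CH:2]=[N:1][CH2:5][C@H:8]1C1CC1`. Ethyl member: `[CH:2]#[N+:1][CH2-:5].CC/[CH:8]=[CH:4]/[N+](=O)[O-]>>CC[C@@H:8]1[CH2:5][N:1]=[CH:2][C@H:4]1[N+](=O)[O-]`. The pair shown is made of two reactions of a single class: from left to right as drawn, a 1,3-dipolar cycloaddition of a nitrile ylide to an alkene each time.

One change only: the group on C8 is cyclopropyl in the cyclopropyl member and ethyl in the ethyl member. The left-hand side has two molecules each time. One is the ylide `[CH:2]#[N+:1][CH2-:5]`, the same in both: C2 is triple-bonded to N1, which carries the plus charge, and N1 is singly bonded to C5, a methylene end with the minus charge. The other is the alkene, `O=[N+]([O-])/[CH:4]=[CH:8]/C1CC1` or `CC/[CH:8]=[CH:4]/[N+](=O)[O-]`, with C4 double-bonded to C8 and the nitro group on C4. The right-hand side is one molecule, with a five-membered ring of C2, N1, C5, C8 and C4. Two bonds form: C2-C4 and C5-C8. C4-C8 drops to a single bond, and the triple bond between C2 and N1 is drawn as a double bond on the right. No bond is gone outright, in either member. The formal charges on N1 and C5 are gone. The changed group stands directly on C8 on both sides: on an atom whose bonds change, and one bond away from C4.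

Neither kind of energy has structures of its own: structures and harmonic frequencies are those of B3LYP-D3(BJ)/def2-SVP; the four reaction energies are computed at B3LYP-D3(BJ)/def2-SVP for the gas phase; for both members the reaction energy is taken between the separate, relaxed molecules of the two sides, right-hand side less left-hand side; two reaction energies within 1.0 kcal/mol of each other are too close to call; otherwise the more negative one is named as the lower; in the free energies the temperature is 298.15 K and each molecule is an ideal gas at 1 atm; both reactions join two molecules into one; the entropy lost with the free motion of two molecules enters only the free energy, with a plus sign.

In electronic energy the cyclopropyl member shows a reaction energy of -67.2 kcal/mol, the ethyl member one of -68.7 kcal/mol; the ethyl member's reaction energy is the lower of the two, by 1.5 kcal/mol.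

For the reaction energy in free energy the calculation returns -48.2 kcal/mol for the cyclopropyl member and -50.0 kcal/mol for the ethyl member, so that the ethyl member lies 1.8 kcal/mol lower.

The ethyl member's reaction energy less the cyclopropyl member's equals the energy of an exchange on paper, in which the ethyl member's reaction runs forwards and the cyclopropyl member's backwards.

Between electronic energy and free energy the shifts in reaction energy are +19.0 kcal/mol for the cyclopropyl member, +18.7 kcal/mol for the ethyl member; with its sign, the difference is -1.5 kcal/mol before and -1.8 kcal/mol after the change, 0.3 kcal/mol apart.

For 149 pairs from 176 reactions of the class, signs aside, the median is 19.3 kcal/mol for a reaction energy's shift and 0.6 kcal/mol for a difference's change, and 1.0 kcal/mol bounds the change in eight pairs out of ten; a lower member can be named in electronic energy in 115 pairs: in free energy the same member is lower in 103, the other in none, and the call is too close in 12; this pair is part of that count.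

If the pair is a new one of this class, take the difference as it stands in electronic energy and use that value in free energy: eight pairs out of ten stay within 1.0 kcal/mol; the lower member stays the lower in 103 of 115 pairs that can be ranked; single reaction energies are shifted at least twice as much, 19.3 kcal/mol against 0.6 kcal/mol in the median; the accuracy of the harmonic treatment is not what these counts test.

This pair's own difference changes by 0.3 kcal/mol between the two settings, within the rule's 1.0 kcal/mol; the ranking is the same both times: the ethyl member lies lower in electronic energy and in free energy.

How often such an estimate holds was counted on some computed cases of the class; for further cases it may hold less often.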